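`N#C[C:9]([O:3][C:1](N)=O)=[CH2:8]`

Notes to self on the carbamoyl shift. The ring in which the bonds change has four atoms at the saddle point: C1, O3, C9 and C8. Start from the reactant, `N#C[C:9]([O:3][C:1](N)=O)=[CH2:8]`. C9 carries the cyano group, the oxygen O3 and the terminal methylene C8. O3 in turn holds C1, the carbonyl carbon of the carbamoyl group, which also bears the amino group. The product is `N#C[C:9](=[O:3])[CH2:8][C:1](N)=O`. Reading the two drawings against each other: C8-C1 forms and C1-O3 breaks, so the carbamoyl group leaves the oxygen and lands on the methylene carbon. In the same step C9-O3 rises to a double bond and C8-C9 drops to a single bond. What was an enol carbamate ends as a ketone with the amide one carbon away. One bond forms, one breaks, two change order, all within those four atoms.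

The saddle point and the minima on both sides were optimised at B3LYP-D3(BJ)/def2-SVP in the gas phase; every other level is a single point on those structures. Convention for everything that follows: barriers are counted from the minimum at the reactant end of the path; unless something else is named they are given in electronic energy, in the gas phase, at B3LYP-D3(BJ)/def2-SVP.

Questions to keep open while reading on. How high is the barrier for this shift at the geometry's own level? What does each of the other levels give for it? Which way does each shift go, and by how much?

Now the barriers, level by level: with the saddle point and the minima on both sides kept as optimised at B3LYP-D3(BJ)/def2-SVP, the barrier in electronic energy above the minimum at the reactant end of the path in the gas phase comes to 59.2 kcal/mol at B3LYP-D3(BJ)/def2-SVP, 60.2 kcal/mol at B3LYP/def2-SVP, 65.5 kcal/mol at M06-2X/def2-TZVP and 61.6 kcal/mol at ωB97M-V/def2-TZVP.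

Reaction energies get a paragraph of their own. For the geometry's own level the calculation finds a reaction energy in electronic energy between the minima at the two ends of the path at B3LYP-D3(BJ)/def2-SVP in the gas phase that comes to -4.4 kcal/mol. The second level in the list has a reaction energy in electronic energy between the minima at the two ends of the path at B3LYP/def2-SVP//B3LYP-D3(BJ)/def2-SVP in the gas phase that comes to -3.8 kcal/mol. The third level in the list has a reaction energy in electronic energy between the minima at the two ends of the path at M06-2X/def2-TZVP//B3LYP-D3(BJ)/def2-SVP in the gas phase that comes to -1.8 kcal/mol. The fourth comes out with a reaction energy in electronic energy between the minima at the two ends of the path at ωB97M-V/def2-TZVP//B3LYP-D3(BJ)/def2-SVP in the gas phase that comes to -4.6 kcal/mol.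

Now the shifts against the geometry's own level, same order of levels. For the third level, in electronic energy in the gas phase, the change from B3LYP-D3(BJ)/def2-SVP to M06-2X/def2-TZVP//B3LYP-D3(BJ)/def2-SVP raises the barrier, counted from the minimum at the reactant end of the path, by 6.3 kcal/mol. For the fourth, in electronic energy in the gas phase, the change from B3LYP-D3(BJ)/def2-SVP to ωB97M-V/def2-TZVP//B3LYP-D3(BJ)/def2-SVP raises the barrier, counted from the minimum at the reactant end of the path, by 2.4 kcal/mol.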